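The forecaster saw the structures, the bonds that change, the level, the medium and what was asked, and it saw none of the numbers of the calculation. The step as drawn is `C/[CH:1]=[S+:8]/[O-:7].CC(C)(C)[C:6]#[CH:5]>>CC(C)(C)[C:6]1=[CH:5][C@H:1](C)[S:8][O:7]1`. As drawn, from left to right, this step is a 1,3-dipolar cycloaddition of a sulfine (a thiocarbonyl oxide) to an alkyne. Partner A is `C/[CH:1]=[S+:8]/[O-:7]`, which bears C1, O7 and S8, and partner B is `[CH:5]#[C:6]C(C)(C)C`, which bears C5 and C6. In partner A, S8 is bonded to C1 and to O7, with the positive formal charge on sulfur and the negative one on oxygen. In partner B, C5 bears a hydrogen, C6 bears a tert-butyl group, and a triple bond joins them. Bonds C1-C5 and O7-C6 form, C1-S8 drops to a single bond, and C5-C6 drops to a double bond. The product is a five-membered ring with a sulfur-oxygen bond in it.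

The forecaster expected the two new bonds to grow unevenly. It reasoned that C1-C5 should be the more advanced of the two, since it joins two carbons and meets the unsubstituted end of the alkyne. The forecaster reasoned that O7-C6 should trail, because carbon-oxygen bond formation to the alkyne should come later and the tert-butyl group on C6 should push O7 away. It inferred a length for each bond from this reasoning. The forecaster argued that a sulfine would be a reluctant dipole and that an alkyne would be a reluctant dipolarophile. It expected the alkyne to lose more in distortion than an alkene would. It expected the tert-butyl group to add a further cost near the forming O7-C6 bond. The forecaster inferred a barrier from these costs. The forecaster judged that the transition state should be central, since the bond distances would be intermediate and the alkyne bending would be partial.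

The calculation locates a saddle point with a single imaginary frequency of 412i cm-1. Its structure has C1-C5 at 2.12 Å at the transition state. The forecast of 2.20 Å for C1-C5 was 0.08 Å too long, which counts as a hit. At the oxygen end, the saddle point shows O7-C6 at 2.37 Å, and the forecast of 2.45 Å for O7-C6 was 0.08 Å too long, which counts as a hit. The closed ring has C1-C5 at 1.51 Å at the product end of the path and O7-C6 at 1.36 Å.

How far have the two new bonds come at the saddle point? By bond order is meant the Wiberg bond order in the IAO basis, at B3LYP-D3(BJ)/def2-SVP. The forming bonds reach a bond order of 0.39 for C1-C5 at the transition state and a bond order of 0.23 for O7-C6. The bonds already present in the partners stand at a bond order of 1.32 for C1-S8, a bond order of 2.49 for C5-C6 and a bond order of 1.16 for S8-O7. Counted over the whole path, C1-C5 stands at 38% of its change in bond order, and O7-C6 stands at 21% of its change in bond order. The two forming bonds have made 30% of their change in bond order on average, alongside a synchronicity of 0.72 at the transition state. The blind forecast that the transition state would be central does not hold: this is an early transition state.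

The energies come next, and unless something else is named, an energy here is an electronic energy with zero-point energy at ωB97M-V/def2-TZVP on geometries from B3LYP-D3(BJ)/def2-SVP in the gas phase, and a barrier is counted from the separated molecules. Shaping the partners for the saddle point has its price: the electronic distortion energy of partner A at B3LYP-D3(BJ)/def2-SVP in the gas phase, 12.2 kcal/mol, is larger than that of partner B, 9.8 kcal/mol. Across the frontier orbitals, the gap from the HOMO of partner A to the LUMO of partner B at B3LYP-D3(BJ)/def2-SVP, 8.1 eV, is larger than the gap from the HOMO of partner B to the LUMO of partner A at B3LYP-D3(BJ)/def2-SVP, 5.3 eV. The 12.2 kcal/mol of electronic energy to distort partner A, the 9.8 kcal/mol of electronic energy to distort partner B and the electronic interaction energy of -13.3 kcal/mol between them add up to the barrier of 8.7 kcal/mol in electronic energy above the separated molecules at B3LYP-D3(BJ)/def2-SVP in the gas phase. For a continuum medium, going from the gas phase to the SMD (solvation model based on density) continuum model of toluene at B3LYP-D3(BJ)/def2-SVP, in electronic energy, raises the barrier, counted from the separated molecules, by 1.7 kcal/mol. The polar medium gives a parallel figure: going from the gas phase to the SMD (solvation model based on density) continuum model of acetonitrile at B3LYP-D3(BJ)/def2-SVP, in electronic energy, raises the barrier, counted from the separated molecules, by 2.8 kcal/mol. Over the whole step the calculation gives a reaction energy of -49.2 kcal/mol in electronic energy with zero-point energy between the separate, relaxed molecules of the two sides at ωB97M-V/def2-TZVP//B3LYP-D3(BJ)/def2-SVP in the gas phase. For the height of the saddle point itself, keeping the structures of the saddle point and of the minima on both sides as B3LYP-D3(BJ)/def2-SVP gave them, the barrier in electronic energy with zero-point energy above the separated molecules in the gas phase is 9.8 kcal/mol at B3LYP-D3(BJ)/def2-SVP, 15.3 kcal/mol at M06-2X/6-311+G(d,p), 16.6 kcal/mol at PBE0-D3(BJ)/def2-TZVP, 15.0 kcal/mol at ωB97X-D/def2-SVP and 20.5 kcal/mol at ωB97M-V/def2-TZVP. The blind forecast of 22.0 kcal/mol for the barrier in electronic energy with zero-point energy above the separated molecules at ωB97M-V/def2-TZVP//B3LYP-D3(BJ)/def2-SVP in the gas phase was 1.5 kcal/mol too high, which counts as a hit.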